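Student: In `[O-]C=[C+:8][NH:1][CH3:7]>>O=C[C@@H:8]1[NH:1][CH2:7]1`, which bonds change, and how much of that change shows at the saddle point?

Tutor: Look at the ring of three reacting atoms, C7, H7 and C8. In the reactant `[CH3:7][NH:1][C+:8]=C[O-]` the methyl carbon C7 carries H7 and is bonded to N1. N1 bears a hydrogen and is bonded to C8, which is drawn with a positive formal charge. C8 is also double-bonded to the carbon that holds the negatively charged oxygen. In the product `O=C[C@H:8]1[CH2:7][NH:1]1` that oxygen belongs to an aldehyde group, and C8, N1 and C7 make up a three-membered ring.

Comparing the two drawings, C7-H7 breaks, C8-H7 forms and C8-C7 forms. The hydrogen leaves the carbon that becomes the new ring partner of C8, and it lands on C8 itself. Three questions are open. How long are these three contacts at the saddle point? How far has each bond come there? Which side does the saddle point look like?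

The saddle point and the energies at B97-D3/def2-mSVP are those of the data set of Grambow, Pattanaik and Green: electronic energies in the gas phase, each side as the set optimised it. The set checked that the motion of the imaginary mode fits the bonds that change and reports no path followed down from the saddle point. Bond orders (Wiberg, IAO basis) and IAO charges are ours, at B3LYP-D3(BJ)/def2-SVP on the set's geometries, as is any energy named at that level. The set lists the step the other way round, so the barrier at the set's level is counted from the set's energies of the saddle point and of the side told here as the reactant.

For the geometry, the optimised saddle point has C7-H7 at 1.19 Å and C8-H7 at 1.52 Å and C8-C7 at 1.87 Å at the transition state. For scale, the calculation gives C7-H7 at 1.09 Å in the reactant, while the closed ring shows C8-C7 at 1.51 Å in the product.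

Now the bond orders. For the hydrogen, C7-H7 has made 30% of its change in bond order at the transition state, and C8-H7 has made 26% of its change in bond order. On these two bonds, C7-H7 and C8-H7 are about equally far along at the transition state. For the ring closure, C8-C7 has made 39% of its change in bond order at the transition state. Over the whole set, on average the three forming and breaking bonds stand at 32% of their change in bond order, and the transition state is early.

You may also ask about the bond between C8 and N1, drawn single on both sides. The computed picture has a C8-N1 bond order of 1.10 at the transition state.

Does H7 carry charge as it sits between the two carbons? The calculation assigns 0.17 e on H7 in the reactant and 0.21 e on H7 at the transition state.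

Only now the energies. How high is the climb? It comes out as a 56.5 kcal/mol barrier above the reactant. How do the two sides compare? The step has a reaction energy of -20.0 kcal/mol. And the way back, opening the ring and returning H7 to C7, faces a 76.5 kcal/mol reverse barrier above the product.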